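`O=C([C@@H:3]([CH:5]1[CH2:7][CH2:1][CH2:2][CH2:4][CH2:6]1)N)N1CCC[C@H]1C(=O)NCc1sccc1`

The moving part is the saturated carbon ring C5-C7-C1-C2-C4-C6, and the whole molecule is worth a look before anything else: `O=C([C@@H:3]([CH:5]1[CH2:7][CH2:1][CH2:2][CH2:4][CH2:6]1)N)N1CCC[C@H]1C(=O)NCc1sccc1`. What happens here is a cyclohexane ring leaving its chair. Reading around the ring, C7, C1, C2, C4 and C6 are plain methylene groups, C6 and C7 flank C5, and C2 sits straight across the ring from C5. All the substitution is on C5, which holds C3. That atom carries an amino group and an amide carbonyl, and the amide nitrogen belongs to a pyrrolidine ring. From that ring another amide runs on to a methylene group and a thiophene. The source of coordinates and energies is OrbMol v2, which is a neural network potential. The drawing leaves several things open, and I want them written down first. Which way does C3 point from C5 in the starting chair? What shape does the ring reach at the end of the step? Does the total pucker stay put on the way to the transition state, or does it change early? How tall is the barrier, and does free energy tell a different story from electronic energy? Where does the end lie against the start? Shapes first. The chair is the one in which C3 on C5 is equatorial. A chair lies at the start and a twist-boat at the end. The total pucker of the ring is 0.57 Å in the chair, 0.58 Å in the transition state and 0.78 Å in the twist-boat. The potential imitates ωB97M-V with def2-TZVPD. Now the energies, taken in order along the path. Barriers count from the starting form, in gas-phase electronic energy, unless noted. This step carries a barrier of 11.0 kcal/mol in electronic energy and a free energy barrier of 11.3 kcal/mol at 298 K (Grimme's treatment of low modes). The barrier is that of one initial conformer. On to the end point of the step. The end lies 5.5 kcal/mol above the start in electronic energy. From the twist-boat, the barrier back to the chair is 5.5 kcal/mol in electronic energy for the reverse step. In free energy at 298 K, the end minus the start is 5.7 kcal/mol. That closes the step for these notes. This is the first leg of a ring inversion; the way on to the other chair was not computed.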